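`CO[B:9](OC)[CH2:3][C:6](c1cccc(C(F)(F)F)c1)=[O:7]`

The bonds at stake are B9-O7 and B9-C3, in `CO[B:9](OC)[CH2:3][C:6](c1cccc(C(F)(F)F)c1)=[O:7]>>CO[B:9](OC)[O:7][C:6](c1cccc(C(F)(F)F)c1)=[CH2:3]`. B9-O7 forms and B9-C3 breaks, while C3-C6 rises to a double bond and C6-O7 drops to a single bond. The two methoxy groups stay on B9, and the ring with its trifluoromethyl group stays on C6. As drawn, from left to right, this step is a 1,3-shift of boron from carbon to oxygen in an alpha-boryl ketone.

What has to be known before anyone quotes a barrier for this step? How high does the saddle point stand above the reactant, and in which kind of energy? Does the figure stay put when the kind of energy changes, and what happens to it when the level changes while the geometries stay the same? Each of these questions needs its own answer, and a careful reader first asks what any quoted figure is counted in. The level is ωB97M-V/def2-TZVP//B3LYP-D3(BJ)/def2-SVP in the gas phase and the energies are given in electronic energy, unless something else is named; a barrier is counted from the minimum at the reactant end of the path.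

The starting point is the bare electronic energy, and for it the calculation arrives at a barrier in electronic energy above the minimum at the reactant end of the path at ωB97M-V/def2-TZVP//B3LYP-D3(BJ)/def2-SVP in the gas phase that comes to 27.1 kcal/mol. What happens once the vibrations of the molecule enter the count? With zero-point energy included, the step has a barrier in electronic energy with zero-point energy above the minimum at the reactant end of the path at ωB97M-V/def2-TZVP//B3LYP-D3(BJ)/def2-SVP in the gas phase that comes to 25.0 kcal/mol. And what of enthalpy, the next kind along? Here the step shows a barrier in enthalpy above the minimum at the reactant end of the path at ωB97M-V/def2-TZVP//B3LYP-D3(BJ)/def2-SVP in the gas phase that comes to 24.8 kcal/mol. Free energy comes next, and the harmonic treatment yields a barrier in free energy (harmonic, 1 atm) above the minimum at the reactant end of the path at ωB97M-V/def2-TZVP//B3LYP-D3(BJ)/def2-SVP in the gas phase that comes to 25.4 kcal/mol. Does the standard state make a difference to that figure? Its counterpart is a barrier in free energy (harmonic, 1 M) above the minimum at the reactant end of the path at ωB97M-V/def2-TZVP//B3LYP-D3(BJ)/def2-SVP in the gas phase that comes to 25.4 kcal/mol.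

One question remains about the vibrations themselves, namely how the soft ones are handled. The treatment of low modes after Grimme places the entropy of each vibration between that of a harmonic oscillator and that of a free rotor, closer to the rotor the softer the vibration, and it leaves zero-point energy and enthalpy harmonic. That treatment yields a barrier in free energy (low modes after Grimme, 1 atm) above the minimum at the reactant end of the path at ωB97M-V/def2-TZVP//B3LYP-D3(BJ)/def2-SVP in the gas phase that comes to 25.3 kcal/mol. With the other standard state, the step has a barrier in free energy (low modes after Grimme, 1 M) above the minimum at the reactant end of the path at ωB97M-V/def2-TZVP//B3LYP-D3(BJ)/def2-SVP in the gas phase that comes to 25.3 kcal/mol.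

Up to here a single level has carried every figure. What do other levels make of the same geometries? The barrier in electronic energy above the minimum at the reactant end of the path in the gas phase, always with the saddle point and the minima on both sides as optimised at B3LYP-D3(BJ)/def2-SVP, comes to 30.0 kcal/mol at B3LYP-D3(BJ)/def2-SVP, 28.1 kcal/mol at M06-2X/6-311+G(d,p), 31.2 kcal/mol at ωB97X-D/6-311+G(d,p), 29.3 kcal/mol at ωB97X-D/def2-TZVP and 27.1 kcal/mol at ωB97M-V/def2-TZVP.

Each of these can be held against the level at which the geometries were made. In electronic energy in the gas phase, the change from B3LYP-D3(BJ)/def2-SVP to M06-2X/6-311+G(d,p)//B3LYP-D3(BJ)/def2-SVP lowers the barrier, counted from the minimum at the reactant end of the path, by 1.9 kcal/mol. The next comparison concerns a second functional. In electronic energy in the gas phase, the change from B3LYP-D3(BJ)/def2-SVP to ωB97X-D/6-311+G(d,p)//B3LYP-D3(BJ)/def2-SVP raises the barrier, counted from the minimum at the reactant end of the path, by 1.2 kcal/mol. One comparison is left. In electronic energy in the gas phase, the change from B3LYP-D3(BJ)/def2-SVP to ωB97X-D/def2-TZVP//B3LYP-D3(BJ)/def2-SVP moves the barrier, counted from the minimum at the reactant end of the path, by 0.7 kcal/mol, which counts as about the same.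

Where does the step lead, with boron on oxygen? The geometry level gives a reaction energy in electronic energy between the minima at the two ends of the path at B3LYP-D3(BJ)/def2-SVP in the gas phase that comes to -9.0 kcal/mol. The step has a reaction energy in electronic energy between the minima at the two ends of the path at ωB97M-V/def2-TZVP//B3LYP-D3(BJ)/def2-SVP in the gas phase that comes to -10.0 kcal/mol.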